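For the step `O=[C:7]=[CH:2]F.CCOC[CH:4]=[O:9]>>CCOC[C@@H:4]1[C@H:2](F)[C:7](=O)[O:9]1`, how far along its path does the saddle point lie, and where does that place the step among its like?

Two bonds have to be made: C2-C4 forms and C7-O9 forms. Two bonds that are drawn double in the reactants change as well: C2-C7 drops to a single bond, and C4-O9 drops to a single bond. No bond breaks outright, and every atom stays joined to the neighbours it started with.

The first reactant, `O=[C:7]=[CH:2]F`, is fluoroketene. Its C7 is the central carbon of the ketene unit, doubly bonded to C2 on one side and to an unlabelled oxygen atom on the other. The second reactant, `CCOC[CH:4]=[O:9]`, is an aldehyde, with C4 as its carbonyl carbon and O9 as its carbonyl oxygen. The product is `CCOC[C@@H:4]1[C@H:2](F)[C:7](=O)[O:9]1`. It has a four-membered ring, which runs from C4 to C2, on to C7, on to O9 and back to C4.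

The step drawn here, read from left to right, is a [2+2] cycloaddition of a ketene with a carbonyl compound to a beta-lactone.

Each new bond joins an atom of the ketene to an atom of the aldehyde: C2 to C4 gives a carbon-carbon bond, and C7 to O9 gives a carbon-oxygen bond. Now the groups at the reacting atoms. C2 bears a fluorine atom and a hydrogen atom, on the left of the arrow and on the right. C7 bears no substituent beyond its outer oxygen atom, which stands in the product as the carbonyl oxygen of the lactone. C4 bears a hydrogen atom and a methylene group, and that methylene group carries the ethoxy group, so an ether oxygen stands one carbon away from C4. O9 bears nothing in the aldehyde, and in the product it is the ring oxygen, bonded to C4 and C7. The fluorine atom thus sits on the ring carbon next to the lactone carbonyl carbon, and the ethoxymethyl group sits on the ring carbon next to the ring oxygen. C2 and C4 are neighbours in the ring, and each is a stereocentre in the product as drawn.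

How far a bond has come means the share that it has made of its change in Wiberg bond order between the path's two ends; energies are electronic, at B3LYP-D3(BJ)/def2-SVP, in the gas phase, counted from the complex of the two partners.

13.9 kcal/mol is the barrier, -38.8 kcal/mol the reaction energy.

At the saddle point C2-C4 measures 2.36 Å (bond order 0.23) and C7-O9 measures 1.86 Å (bond order 0.36).

On the mean the two forming bonds have come 29% of their way at the saddle point; the 342 steps of its class computed alike show a median of 34%, eight of ten between 29% and 41%: this step lies at the lower edge of that span, within a point of its end.

These steps split at their median reaction energy, -30.7 kcal/mol: the more downhill half has its saddle points at a median of 32%, the other half at 36%: 4 points apart, the more downhill half the less far along, but step by step the tie is weak (a correlation of +0.33 between reaction energy and progress; under +0.50): in this class the two halves do not part clearly; this step is of the more downhill half.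

Beside two other classes computed alike, from the most downhill on, each with its median reaction energy and the median of how far the bonds have come at its saddle points: a 1,3-dipolar cycloaddition of a nitrile oxide to an alkyne, 118 steps: -76.2 kcal/mol, 18%; this step's class, 342 steps: -30.7 kcal/mol, 34%; a loss of dinitrogen from a 2,5-disubstituted tetrazole to a nitrile imine, 74 steps: +20.4 kcal/mol, 68%.

On a next step of this step's class allow for 7 points to either side of the class's median: eight of ten or more of its steps lie within that.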